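What could the forecaster see, and what not? It could see the structures and the bonds that change, but it could see no number of the calculation. The step as drawn is `O=c1c(/[CH:8]=[N:7]/c2ccc(F)cc2)coc2ccc([N+](=O)[O-])cc12.C/[CH:1]=[CH:2]\[N:11]1CCC[C@@H]1[C:5](=O)[OH:4]>>C[C@@H:1]([C@@H:8](c1coc2ccc([N+](=O)[O-])cc2c1=O)[NH:7]c1ccc(F)cc1)/[CH:2]=[N+:11]1\CCC[C@@H]1[C:5](=O)[O-:4]`. In kind, the step is an addition of a proline enamine to an imine. The source is the neural network potential OrbMol v2.

What can anyone read off that drawing? In the reactants H4 sits on O4 of the carboxylic acid, which hangs on the proline ring at C5. C1 and C2 share a double bond next to N11, and C8 and N7 share the imine double bond. C8 is attached to a fused ring system that carries a nitro group, and N7 carries a fluorophenyl ring. Two bonds form, C8-C1 and N7-H4, and one breaks, H4-O4. In the product C2-C1 and C8-N7 are single bonds, N11 carries a formal positive charge with a double bond to C2, and O4 carries a formal negative charge.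

Three things have to be known: the barrier, and the lengths of C8-C1 and H4-O4 at the saddle point. What could be reasoned toward them from the drawing alone? The forecaster reasoned that the nitro-bearing ring on C8 made the imine strongly activated. It reasoned that separating charge would be expensive here. In the forecaster's view the proton had to move as the new bond formed. The forecaster pictured a tightly organised transition state, and it expected C8-C1 to be fairly short there. The forecaster judged N7 a considerably stronger base than the carboxylate, which is wrong for the weakly basic N-aryl imine as drawn and becomes true only as the carbon-carbon bond forms, and it expected H4-O4 to be stretched beyond a normal hydroxyl length. The forecaster reasoned that the barrier would mainly reflect the cost of charge separation and distortion, and it expected the activation of the imine to offset part of that cost.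

Now the calculation, and what stands behind its numbers. Numbers mean free energy (Grimme, 1 atm), gas phase, with barriers from the complex of the two partners, where nothing else is named.

How high is the step? The calculation arrives at a barrier that comes to 18.8 kcal/mol. Only one starting conformer was followed. The blind forecast of 13.0 kcal/mol for the barrier was 5.8 kcal/mol too low. And how do the two sides compare? Across the step stands a 5.2 kcal/mol reaction energy between the minima at the two ends of the path. A fit to DFT on like steps has the saddle point lowered by three tenths of a kcal/mol.

What can be said of the bonds at the saddle point, beyond their lengths? Bond orders are Wiberg's, from GFN2-xTB. Around C2 the optimised structure has a C2-C1 bond order of 1.41 at the transition state and an N11-C2 bond order of 1.39. At the imine carbon and at the acid carbon it has a C8-N7 bond order of 1.35 and an O4-C5 bond order of 1.43.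

Next, the new carbon-carbon bond. The product has C8-C1 measuring 1.59 Å at the product end of the path. The saddle point has a C8-C1 bond order of 0.29 at the transition state, with C8-C1 measuring 2.26 Å. The forecast of 2.05 Å for C8-C1 was 0.21 Å too short.

That leaves the proton, and here two bonds need asking about. The reactant has H4-O4 measuring 0.99 Å at the reactant end of the path. The product has N7-H4 measuring 1.02 Å at the product end of the path. The saddle point shows an N7-H4 bond order of 0.83 at the transition state, with N7-H4 measuring 1.04 Å. On the oxygen side it shows an H4-O4 bond order of 0.07, with H4-O4 measuring 1.71 Å. The forecast of 1.20 Å for H4-O4 was 0.51 Å too short. The potential stands in for ωB97M-V/def2-TZVPD.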